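`C[C:1](C)([OH:4])[CH2:9][C:3](=O)O`

Bonds to keep straight for this step: C3-O4 forms, C9-C3 breaks, C1-O4 breaks, and C1-C9 rises to a double bond. The starting acid is `CC(C)(O)CC(=O)O`, with labels `C[C:1](C)([OH:4])[CH2:9][C:3](=O)O`. C1 is the carbon that carries the two methyl groups and the hydroxyl oxygen O4. C9 is the methylene between C1 and the carboxyl carbon C3. The products are the alkene `C=C(C)C` and `O=C(O)O`.

Reading the structures: O4 leaves C1 and ends up on C3, still carrying its hydrogen. C3 lets go of C9 in the same step. What remains of the carbon skeleton is C1 and C9 with the two methyl groups, now joined by a double bond. At the saddle point the reacting atoms C1, O4, C3 and C9 form a ring of four atoms.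

Note to self on the set-up: the saddle point and the minima on both sides were optimised at B3LYP-D3(BJ)/def2-SVP in the gas phase. The other levels are single points on those geometries.

Questions for these notes. How high is the climb to the four-membered saddle point? How does the number move when the level changes? What does the step cost or return between its end minima?

Convention before any energy: what follows is electronic energy at B3LYP-D3(BJ)/def2-SVP in the gas phase wherever nothing else is named, with each barrier counted from the minimum at the reactant end of the path.

Shifts come ahead of the absolute values. Going over to the same method with the D3 term left out, set against B3LYP-D3(BJ)/def2-SVP, B3LYP/def2-SVP//B3LYP-D3(BJ)/def2-SVP moves the barrier, counted from the minimum at the reactant end of the path, by 0.2 kcal/mol, which counts as about the same, both in electronic energy in the gas phase. Going over to the range-separated level with the triple-zeta basis, set against B3LYP-D3(BJ)/def2-SVP, ωB97M-V/def2-TZVP//B3LYP-D3(BJ)/def2-SVP raises the barrier, counted from the minimum at the reactant end of the path, by 1.6 kcal/mol, both in electronic energy in the gas phase.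

Now the barriers themselves, in the same order of levels: the calculation gives that the barrier in electronic energy above the minimum at the reactant end of the path in the gas phase, always with the saddle point and the minima on both sides as optimised at B3LYP-D3(BJ)/def2-SVP, comes to 65.6 kcal/mol at B3LYP-D3(BJ)/def2-SVP, 65.8 kcal/mol at B3LYP/def2-SVP and 67.3 kcal/mol at ωB97M-V/def2-TZVP.

Reaction energies get their own paragraph. At the geometry's own level the calculation gives an 11.6 kcal/mol reaction energy in electronic energy between the minima at the two ends of the path at B3LYP-D3(BJ)/def2-SVP in the gas phase. Next the calculation gives a 10.5 kcal/mol reaction energy in electronic energy between the minima at the two ends of the path at B3LYP/def2-SVP//B3LYP-D3(BJ)/def2-SVP in the gas phase. The third single point gives a 13.2 kcal/mol reaction energy in electronic energy between the minima at the two ends of the path at ωB97M-V/def2-TZVP//B3LYP-D3(BJ)/def2-SVP in the gas phase.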